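Notes on one step, structures first: `COc1ccc(C[N@@H+:7](Cc2nc3c(OCC4CCCCC4)cccc3[nH]2)[C@@:10](Oc2ccccc2)(OC(C)(C)C)[O-:8])cc1.c1ccc[nH:11][c:6]1=[O:9]>>C([N:7](Cc1[nH]c2c(n1)c(OCC1CCCCC1)ccc2)[C@@:10](Oc1ccccc1)(OC(C)(C)C)[OH:8])c1ccc(OC)cc1.c1ccc[c:6]([n:11]1)[OH:9]`

On the left of the arrow, N7 carries H7 and a formal positive charge, plus a methoxybenzyl group, a methylene joined to a benzimidazole ring, and C10. Next door, C10 bears O8 with a formal negative charge, a phenoxy group and a tert-butoxy group. In the pyridone, N11 carries H11 and is bonded in the ring to C6, and C6 carries O9 as a carbonyl oxygen. Reading across the arrow, two bonds form, O8-H11 and H7-O9, and two break, N7-H7 and N11-H11.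

As drawn, the step is a proton relay via 2-pyridone that turns a zwitterionic tetrahedral adduct into the neutral form.

Open questions for me: at the saddle point, which of the two new bonds is shorter? Which of the two old bonds has stretched more? How large is the barrier, and where does the step come out?

Both protons sit on nitrogen on the left of the arrow, with N7-H7 at 1.05 Å at the reactant end and an N11-H11 distance of 1.04 Å at the path's start. Now the saddle point, and the two forming bonds. H7-O9 in the transition state, 1.38 Å, is longer than O8-H11, 1.10 Å. Then the two breaking bonds. N11-H11 in the transition structure, 1.44 Å, is longer than N7-H7, 1.15 Å. On the right of the arrow, both protons sit on oxygen, with O8-H11 measuring 1.00 Å in the path's last minimum and an H7-O9 distance of 1.00 Å at the product end of the path.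

Distances are one view of the bonding, and electron sharing is another; Wiberg bond orders are those of GFN2-xTB. For the forming bonds the computation yields a bond order of 0.59 for O8-H11 at the transition state and a bond order of 0.27 for H7-O9. The breaking bonds carry a bond order of 0.61 for N7-H7 and a bond order of 0.27 for N11-H11. The carbon bonds of the two oxygens that take up a proton carry a bond order of 1.11 for C10-O8 and a bond order of 1.35 for O9-C6.

Now the energy side.

Both geometries and energies were taken from OrbMol v2, which is a neural network potential.

As for the convention, the zero is the minimum on the reactant side, in gas-phase free energy (Grimme's treatment of low modes, at 298 K and 1 atm), where nothing else is named; in that minimum the molecules form one complex. For this relay the calculation shows a 4.6 kcal/mol barrier. For the step as a whole it gives a 0.6 kcal/mol reaction energy, from the first minimum to the last, with the products together as one complex. The barrier comes from one initial conformer. The potential was fitted to ωB97M-V with def2-TZVPD. A fit to DFT on related steps lowered the energy of the saddle point by three tenths of a kcal/mol.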